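Start with what the forecaster had. It could see the two structures and the bonds that change. It knew the level and the medium. It could see no number of the calculation. I take the same seat and begin with the drawing.

The step is `CCO[C:7](=[CH2:6])[CH2:4][O:1][C:9]#[N:2]>>CCO[C:7]([CH2:6][N:2]=[C:9]=[O:1])=[CH2:4]`.

The step drawn here, read from left to right, is a [3,3]-sigmatropic rearrangement of an allylic cyanate or thiocyanate to an isocyanate or isothiocyanate.

I read the left side. C4 is a methylene carbon that carries O1. O1 is bonded to C9, and C9 is triple-bonded to N2. C4 is also bonded to C7. C7 carries the ethoxy group and is double-bonded to C6, a methylene end.

Now the right side. N2 sits on C6. N2 is double-bonded to C9, and C9 is double-bonded to O1. C7 keeps the ethoxy group and is double-bonded to C4.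

I commit to that reading. N2-C6 forms and O1-C4 breaks. C9-O1 rises to a double bond. C7-C6 drops to a single bond, and C4-C7 rises to a double bond. The reacting atoms C4, O1, C9, N2, C6 and C7 form a ring of six.

Next, the forecaster's reasoning. The forecaster reasoned that the step would run strongly downhill. It reasoned that the new carbon-nitrogen sigma bond should be stronger than the carbon-oxygen sigma bond lost. From that it expected an early transition state that would resemble the reactant. The breaking O1-C4 should be only moderately stretched, and the forming N2-C6 should still be long. The forecaster argued that the ethoxy oxygen on C7 would stabilise the partial positive character developing as O1 departs, which is probably mistaken, since an allyl cation carries its charge on the end carbons and C7 is the middle one. On that premise, the donation should ease the climb. The forecaster expected the bending of the linear cyanate fragment to cost little. It guessed a figure for the barrier and a length for each of the two bonds.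

I set the forecast down here and turn to the calculation.

What follows is electronic energy at ωB97M-V/def2-TZVP on geometries from B3LYP-D3(BJ)/def2-SVP in the gas phase, with each barrier counted from the reactant at its lowest located minimum, wherever nothing else is named.

Where does the path end? Between its two ends the calculation places a -29.1 kcal/mol reaction energy at ωB97M-V/def2-TZVP//B3LYP-D3(BJ)/def2-SVP in the gas phase, in electronic energy, between the reactant and the product, each at its lowest located minimum.

How high is the climb? The calculation gives a 24.0 kcal/mol barrier at ωB97M-V/def2-TZVP//B3LYP-D3(BJ)/def2-SVP in the gas phase, in electronic energy, above the reactant at its lowest located minimum.

The blind forecast of 21.0 kcal/mol for the barrier in electronic energy above the reactant at its lowest located minimum at ωB97M-V/def2-TZVP//B3LYP-D3(BJ)/def2-SVP in the gas phase lies 3.0 kcal/mol under the calculated value.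

Now the saddle point itself. It is a true one, with a single imaginary frequency of 301i cm-1.

I take the breaking bond next. The path starts with O1-C4 measuring 1.46 Å at the reactant end of the path. The optimised saddle point has O1-C4 measuring 2.08 Å at the transition state.

Concerning that stretched bond, the forecast of 1.95 Å for O1-C4 is 0.13 Å shorter than the calculated value and counts as a hit.

Then the forming bond. The same structure has N2-C6 measuring 2.41 Å.

The forecast of 2.25 Å for N2-C6 is 0.16 Å shorter than the calculated value.

The new bond ends up with N2-C6 measuring 1.44 Å at the product end of the path.

Lengths alone leave one question open. How far has each bond moved in its electrons?

By bond order is meant the Wiberg bond order in the IAO basis, by charge the IAO charge, at B3LYP-D3(BJ)/def2-SVP.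

The two main bonds come first. The saddle point carries a bond order of 0.33 for O1-C4 at the transition state and a bond order of 0.19 for N2-C6.

Around C9 the structure shows a bond order of 1.54 for C9-O1 and a bond order of 2.35 for N2-C9.

In the three-carbon part it shows a bond order of 1.34 for C4-C7 and a bond order of 1.47 for C7-C6.

Now I turn these into progress. O1-C4 has covered 63% of the way to its product bond order. N2-C6 has covered 20% of the way to its product bond order.

At the transition state, O1-C4 is further along than N2-C6.

The motion across the saddle point tells its own part: of the stretching of the two forming and breaking bonds in the imaginary mode, O1-C4 makes up 56%.

One figure joins the two bonds, a synchronicity of 0.48 at the transition state.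

Along the path the bonds change in one stage.

The two forming and breaking bonds have made 41% of their change in bond order on average at the transition state.

As for the look of the transition state, the blind forecast that the transition state would be early does not hold: this is a central transition state.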